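How high is the barrier of the step below, and which number does "the barrier" stand for? In the substrate `c1ccc(cc1)-c1[c:6](c(C=O)ccc1-c1ccccc1)[O-:9]`, O9 bears the negative charge and sits on the ring carbon C6. One ring neighbour of C6 carries the formyl group and the other carries a phenyl group, and the next ring carbon along carries a second phenyl group. In the bromomethane `[CH3:2][Br:7]`, C2 carries three hydrogens and Br7. The two partners give `c1(-c2c(-c3ccccc3)ccc(C=O)[c:6]2[O:9][CH3:2])ccccc1` and `[Br-:7]`. Between the two sides, O9-C2 forms and C2-Br7 breaks. The step is a halide displacement at carbon by an aryloxide.

How high does the saddle point of this step stand? What becomes of that number when the kind of energy changes, and what becomes of it when the zero of the count changes?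

Throughout, values are gas-phase electronic energy, counted from the separated molecules, if nothing else is said. The origin of energies and coordinates is OrbMol v2 (a neural network potential). The calculation gives this step a 6.5 kcal/mol barrier in electronic energy above the isolated molecules. The path was traced from one initial conformer.

The next kind of energy on hand is free energy, taken with the low modes after Grimme. That treatment places each vibration between an oscillator and a free rotor, closer to the rotor the softer the vibration. In free energy the step has an 18.4 kcal/mol barrier in free energy (298 K and 1 atm, Grimme's treatment of low modes) above the separated molecules. The barrier counted from the separated molecules grows by 11.9 kcal/mol as free energy replaces electronic energy.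

What about the zero of the count? Two partners offer a second zero beside the isolated molecules, namely the pair that they form with each other. The same saddle point also carries a 16.7 kcal/mol barrier in electronic energy above the complex of the two partners. Counting from the partners' complex instead of the separate molecules adds 10.2 kcal/mol to the electronic barrier. In free energy the same saddle point carries a 17.7 kcal/mol barrier in free energy above the complex of both partners. The potential imitates ωB97M-V with def2-TZVPD.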